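`[CoH:5]<-1(<-[C-]#[O+])(<-[P:3](C)(C)C)(<-[C-]#[O+])<-[CH:4]([C@@]2(C)C[C@H]3NC(=O)C(=C3C[C@@H]2C(C(=O)OC)=C)C)=[CH2:1]1`

Next to the metal, Co5 holds the hydrogen H5 and, side-on, the vinyl group C4-C1. That vinyl group sits on a quaternary ring carbon of a carbocycle fused to an unsaturated lactam, and the neighbouring ring carbon carries a methyl acrylate branch. Take a look at the step as drawn.

`[CoH:5]<-1(<-[C-]#[O+])(<-[P:3](C)(C)C)(<-[C-]#[O+])<-[CH:4]([C@@]2(C)C[C@H]3NC(=O)C(=C3C[C@@H]2C(C(=O)OC)=C)C)=[CH2:1]1>>[Co:5](<-[C-]#[O+])(<-[P:3](C)(C)C)(<-[C-]#[O+])[CH2:1][CH2:4][C@@]1(C)C[C@H]2NC(C(=C2C[C@@H]1C(C(=O)OC)=C)C)=O`

In kind, the step is an insertion of an alkene into a cobalt-hydrogen bond that gives the linear alkyl. At the start Co5 bears trimethylphosphine and two carbon monoxide ligands. The source of the structures and energies is the neural network potential OrbMol v2; OrbMol v2 was fitted to ωB97M-V/def2-TZVPD, and a small network trained at that level on like steps corrected both geometries and energies.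

The atoms to watch are H5, C4 and C1, while the lactam and the acrylate branch simply ride along. C4-H5 forms while Co5-H5 and Co5-C4 turn into an agostic contact.

The drawing leaves a few matters open, and I list them here for you. Which spin state does the complex carry? Which ligand stands opposite H5? How does the alkene lie against the Co5-H5 bond before anything moves? And what becomes of the hold of the metal on H5 and C4 once the hydrogen has crossed?

The complex was taken as a singlet throughout. At the start P3 stands opposite H5 on Co5, and one arrangement of the ligands was computed. The alkene starts turned across the bond from Co5 to H5 and must line up on the way.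

Now the shape, taken stage by stage. Start with the alkene carbons and the phosphine. C4-C1 is 1.39 Å before the step, 1.41 Å in the transition state and 1.50 Å after the step. Co5-P3 stands at 2.16 Å in the transition state, against 2.25 Å before the step and 2.18 Å after the step. Next come the atoms around the travelling hydrogen. At the saddle point C4-H5 is 1.65 Å, after the step 1.17 Å. Co5-H5 passes from 1.46 Å through 1.49 Å at the saddle to 1.73 Å. Co5-C4 is 2.14 Å before the step, 2.14 Å at the saddle point and 2.22 Å after the step. The angles complete the picture. The angle C1-Co5-H5 is 88° in the transition structure, and the angle Co5-H5-C4 is 86° at the saddle point. Co5-C1 passes from 2.06 Å at the saddle to 1.96 Å after the step. That leaves the last question. At the end H5 and C4 are held by Co5 in an agostic contact that is not drawn.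

Now the energies. The zero is the starting minimum, with gas-phase electronic energy. The step passes through a saddle point 4.5 kcal/mol above the start. One initial conformer lies behind the barrier. The second minimum sits 1.2 kcal/mol below the first. Zero-point energy is not part of the electronic energies, and a hydrogen moves in this step. The earlier and later steps of the cycle were left out. The calculation did not choose which carbon ends on cobalt; the drawing set it.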